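The forecaster thought at once of a methyl group handed across a small ring. The two molecules are `[CH3:7][N:4]=O` and `C=[C:5]=[O:3]`, and the product is `C=[C:5]([CH3:7])[O:3][N:4]=O`. As drawn, the methyl carbon C7 sits on the nitroso nitrogen N4, and the ketene has its central carbon C5 doubly bonded to O3. To reach the product, C7-C5 forms, O3-N4 forms, C7-N4 breaks, and C5-O3 drops to a single bond. The four reacting atoms make up a ring of four at the transition state.

The forecaster reasoned that C5 would pull the methyl group over with its bonding pair. It reasoned that a lone pair on O3 would reach for N4 in the same motion. The forecaster argued that a saturated methyl group should bridge two centres poorly, and that the overlap in the small ring should be poor at both new bonds. The forecaster thought that the pull of C5 and a weak bond from the methyl group to nitrogen would ease the cost somewhat. The climb was expected to be costly but still passable. The forecaster judged that the bonds made and the bonds given up should come close to balancing, so it expected a transition state near the middle of the path. The forecaster pictured the sliding of the methyl group as the harder event and expected C7-C5 to be still long there. It expected O3-N4 to be the more advanced of the two new bonds and the closer contact.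

Now to the optimised saddle point, and to names for the two molecules: partner A is `[CH3:7][N:4]=O`, which bears N4 and C7, and partner B is `C=[C:5]=[O:3]`, which bears O3 and C5. The structure found there has a single imaginary frequency of 547i cm-1, and the path has a single stage. The methyl carbon is the place to look next. The new bond to the ketene carbon shows a C7-C5 distance of 2.05 Å at the transition state, against a C7-C5 distance of 1.50 Å at the product end of the path. The blind forecast of 2.10 Å for C7-C5 at the transition state came out 0.05 Å too long, which counts as a hit. On the other side of the ring the calculation finds an O3-N4 distance of 2.06 Å, where the finished nitrite has an O3-N4 distance of 1.44 Å at the product end of the path. For this contact, the blind forecast of 1.80 Å for O3-N4 at the transition state came out 0.26 Å too short. The bond that the methyl group is leaving stands at a C7-N4 distance of 2.15 Å, having started from a C7-N4 distance of 1.48 Å at the reactant end of the path.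

How far have the bonds come in electronic terms? A word on the bookkeeping: charges are IAO charges and bond orders are Wiberg bond orders in the IAO basis, at B3LYP-D3(BJ)/def2-SVP. On that footing C7-C5 has made 42% of its change in bond order at the transition state, and O3-N4 has made 28% of its change in bond order. By this measure, the blind forecast that O3-N4 would be the more advanced of the two new bonds does not hold. For the bond being given up, C7-N4 has made 61% of its change in bond order. Over the whole set, the three forming and breaking bonds have made 44% of their change in bond order on average. As to where the saddle point lies on the path, the blind forecast that the transition state would be central holds: the saddle point is central.

What does the passage cost? The convention comes before any energy: the level is M06-2X/def2-TZVP//B3LYP-D3(BJ)/def2-SVP in the gas phase and the energies are given in electronic energy, unless something else is named; a barrier is counted from the separated molecules. Bending the two molecules into their shapes at the saddle point is where the bill begins, and the 40.5 kcal/mol of electronic energy to distort partner A, the 21.4 kcal/mol of electronic energy to distort partner B and the electronic interaction energy of -12.5 kcal/mol between them add up to the barrier of 49.4 kcal/mol in electronic energy above the separated molecules at B3LYP-D3(BJ)/def2-SVP in the gas phase. With the other functionals on the same geometries, the optimised structures yield a 58.5 kcal/mol barrier in electronic energy above the separated molecules at ωB97M-V/def2-TZVP//B3LYP-D3(BJ)/def2-SVP in the gas phase. The reference value is a 60.1 kcal/mol barrier in electronic energy above the separated molecules at M06-2X/def2-TZVP//B3LYP-D3(BJ)/def2-SVP in the gas phase. The blind forecast of 40.0 kcal/mol for the barrier in electronic energy above the separated molecules at M06-2X/def2-TZVP//B3LYP-D3(BJ)/def2-SVP in the gas phase came out 20.1 kcal/mol too low.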